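The two partners are `C[CH:6]=[CH2:5]` and `C[CH2:2][CH2:8]N`. In the alkene, C6 carries a methyl group and one hydrogen, and C5 is the terminal methylene end. In the amine, C8 carries the amino group and the hydrogen H8, and its neighbour C2 carries a methyl group and the hydrogen H2. The products are `C/[CH:2]=[CH:8]\N` and `C[CH2:6][CH3:5]`. Two bonds to hydrogen break, H8-C8 and H2-C2. Two bonds to hydrogen form, C6-H8 and C5-H2. C8-C2 rises to a double bond. C6-C5 drops to a single bond. The reacting atoms C2, H2, C5, C6, H8 and C8 make up a ring of six atoms at the transition state.

From the structures alone, the forecaster pictured both hydrogens passing across within this cyclic arrangement, and it reasoned that no ionic intermediate would intervene, so that the path should run in one stage. The forecaster argued that loosening two strong bonds to hydrogen at once should be costly. It reasoned that the amino group on C8 would weaken the bond to H8, and that the nitrogen lone pair would stabilise the new double bond of the product. The forecaster concluded that both effects should make the barrier smaller than for a plain hydrocarbon pair. The forecaster judged the overall exchange to be roughly thermoneutral, so it expected a central transition state. H8 was thought to be the easier hydrogen to remove, and the forecaster assumed that the internal carbon C6 would accept it readily. The forecaster inferred that H8-C8 would change before C5-H2.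

Two conventions come before the numbers. For the energies, the level is B3LYP-D3(BJ)/def2-SVP in the gas phase and the energies are given in electronic energy, unless something else is named; a barrier is counted from the complex of the two partners. For the bonds, by bond order is meant the Wiberg bond order in the IAO basis, by charge the IAO charge.

The path is followed from the reactant end, and the point to inspect is the top, where each hydrogen sits between its old carbon and its new one. According to the calculation, at 51% of the stretch of the path in which the bonds change the electronic energy at B3LYP-D3(BJ)/def2-SVP in the gas phase is 45.5 kcal/mol above the complex of the two partners, with C6-H8 at 1.31 Å (bond order 0.53), C5-H2 at 1.50 Å (0.37), H8-C8 at 1.44 Å (0.41), H2-C2 at 1.29 Å (0.57). This energy is that of the saddle point, which the geometry level gives as a barrier of 45.5 kcal/mol in electronic energy above the complex of the two partners at B3LYP-D3(BJ)/def2-SVP in the gas phase. A single-point energy on the same geometry yields a barrier of 53.8 kcal/mol in electronic energy above the complex of the two partners at ωB97M-V/def2-TZVP//B3LYP-D3(BJ)/def2-SVP in the gas phase. On the height of the climb, the blind forecast of 47.0 kcal/mol for the barrier in electronic energy above the complex of the two partners at B3LYP-D3(BJ)/def2-SVP in the gas phase was 1.5 kcal/mol too high, which counts as a hit. Where does the saddle stand among the bond changes? The blind forecast that the transition state would be central holds: judged by how far the bond changes have come, the transition state is central.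

Do the two hydrogens travel as a pair or in turn? The forecast that the path would run in one stage holds: along the path the bonds change in one stage. As to the sequence of the two bonds in question, the forecast that H8-C8 would change before C5-H2 along the path has the numbers leaning in its favour: they put H8-C8 ahead at the saddle, though not by enough on every measure for a firm call.

What remains is the product end, where the hydrogens H8 and H2 belong to the former alkene carbons and the distances back to C8 and C2 are the ones to read. In the computed path, at 99% of the stretch of the path in which the bonds change the electronic energy at B3LYP-D3(BJ)/def2-SVP in the gas phase is 11.2 kcal/mol above the complex of the two partners, with C6-H8 at 1.10 Å (bond order 0.90), C5-H2 at 1.08 Å (0.91), H8-C8 at 1.84 Å (0.05), H2-C2 at 1.93 Å (0.05).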